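`COC(=O)[C:9]1=[C:2](c2ccccc2)[CH2:8][C:7](=[O:3])[CH2:5]1`

Let us look at what is on the board. We have a five-membered ring carrying a ketone, a phenyl group and a methyl ester group. The carbonyl carbon C7 holds O3 and sits between the two methylene carbons C5 and C8. The phenyl group stands on C2, next to C8. The ester group stands on C9, next to C5, and C2 and C9 share the ring double bond.

The step as drawn is `COC(=O)[C:9]1=[C:2](c2ccccc2)[CH2:8][C:7](=[O:3])[CH2:5]1>>COC(=O)[C:9]([C:2](c1ccccc1)=[CH2:8])=[CH2:5].[C-:7]#[O+:3]`. As drawn, from left to right, this step is a cheletropic loss of carbon monoxide from a cyclic ketone to a diene.

Reading across the arrow, two bonds break, C8-C7 and C5-C7. C7 leaves with O3 as carbon monoxide. C7-O3 rises to a triple bond, C8-C2 and C9-C5 rise to double bonds, and C2-C9 drops to a single bond, so C5 and C8 end up as the methylene ends of a diene.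

What should these structures lead us to picture? The forecaster reasoned that the whole change would run as one stage through a single transition state. It reasoned that the phenyl group would stabilise the developing character at C8 more strongly than the ester group would at C5. From that the forecaster concluded that C8-C7 should lengthen ahead of C5-C7. The forecaster argued that two strong carbon-carbon single bonds would have to weaken before the new conjugation paid back, so the barrier should be high. It expected the phenyl and ester groups to lower that cost somewhat. The forecaster expected a central transition state, with both bonds partly broken at the saddle.

Now we turn to the calculation. Energies are given in electronic energy at B3LYP-D3(BJ)/def2-SVP in the gas phase, unless something else is named, and a barrier is counted from the minimum at the reactant end of the path. Bond orders are Wiberg bond orders in the IAO basis.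

We keep our eyes on C7 and its two ring bonds: at 25% of the stretch of the path in which the bonds change the electronic energy at B3LYP-D3(BJ)/def2-SVP in the gas phase is 36.7 kcal/mol above the minimum at the reactant end of the path, with C8-C7 at 1.87 Å (bond order 0.73), C5-C7 at 1.75 Å (0.81).

Where does the transition state lie? The transition state comes at 54% of the stretch of the path in which the bonds change. How high does it stand? The calculation gives a barrier of 54.2 kcal/mol in electronic energy above the minimum at the reactant end of the path at B3LYP-D3(BJ)/def2-SVP in the gas phase. Beside it stands a barrier of 55.2 kcal/mol in electronic energy above the minimum at the reactant end of the path at ωB97M-V/def2-TZVP//B3LYP-D3(BJ)/def2-SVP in the gas phase. As for the height of the saddle point, the blind forecast of 43.0 kcal/mol for the barrier in electronic energy above the minimum at the reactant end of the path at B3LYP-D3(BJ)/def2-SVP in the gas phase lies 11.2 kcal/mol under the calculated value. The blind forecast that the transition state would be central holds: judged by how far the bond changes have come, the transition state is central.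

Do C8-C7 and C5-C7 change together or one after the other? C8-C7 reaches half of its change at 46% of the stretch of the path in which the bonds change, and C5-C7 reaches half of its change at 50% of that stretch. The blind forecast that C8-C7 would change before C5-C7 along the path stays open: the calculation does not settle it. On the shape of the whole path, the forecast that the path would run in one stage holds: along the path the bonds change in one stage.

Once more we look at C8-C7 and C5-C7: at 77% of the stretch of the path in which the bonds change the electronic energy at B3LYP-D3(BJ)/def2-SVP in the gas phase is 47.9 kcal/mol above the minimum at the reactant end of the path, with C8-C7 at 2.43 Å (bond order 0.14), C5-C7 at 2.37 Å (0.16). The point at 77% of that stretch is not the path's end: its energy stands 19.0 kcal/mol above the minimum at the product end of the path. We end with a 28.9 kcal/mol reaction energy in electronic energy between the minima at the two ends of the path at B3LYP-D3(BJ)/def2-SVP in the gas phase. With the geometries unchanged, a better level, ωB97M-V/def2-TZVP, gives this step a reaction energy of +23.8 kcal/mol.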